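Let us put the two molecules on the board and read them as drawn. `C[O:4][C:1](=O)ON` has a carbonyl carbon, C1, with three groups on it: the carbonyl oxygen, the methoxy oxygen O4, and a second oxygen that bears an amino group. `[C-:8]#[O+:5]` is carbon monoxide, with C8 joined to O5, a formal negative charge on C8 and a formal positive charge on O5. The reaction as drawn is `[C-:8]#[O+:5].C[O:4][C:1](=O)ON>>C[O:4][C:8](=[O:5])[C:1](=O)ON`.

Now we compare the two sides of the arrow. The methyl group stays on O4, and the amino group stays on its oxygen, so neither of those ends appears among the changing bonds. On the right, C8 stands between C1 and O4, and the carbon of carbon monoxide has gone in between two atoms that were bonded to each other on the left. Two bonds must form, C1-C8 and C8-O4, and one must break, C1-O4. These three bonds all run among the same three atoms, C1, C8 and O4. C8-O5 is drawn as a triple bond on the left of the arrow and as a double bond on the right.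

That is what the drawing offers, and from here on we need numbers. Unless something else is named, an energy here is an electronic energy at B3LYP-D3(BJ)/def2-SVP in the gas phase, and a barrier is counted from the complex of the two partners. By bond order is meant the Wiberg bond order in the IAO basis.

The atoms to watch are C1, C8 and O4: at 25% of the stretch of the path in which the bonds change the electronic energy at B3LYP-D3(BJ)/def2-SVP in the gas phase is 35.9 kcal/mol above the complex of the two partners, with C1-C8 at 1.79 Å (bond order 0.46), C8-O4 at 2.19 Å (0.15), C1-O4 at 1.46 Å (0.82).

Where does the transition state lie? The transition state comes at 43% of the stretch of the path in which the bonds change, and judged by how far the bond changes have come, the transition state is central.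

How high does that saddle point stand? The calculation gives a barrier in electronic energy above the complex of the two partners at B3LYP-D3(BJ)/def2-SVP in the gas phase that comes to 45.7 kcal/mol. Beside it stands a barrier in electronic energy above the complex of the two partners at ωB97M-V/def2-TZVP//B3LYP-D3(BJ)/def2-SVP in the gas phase that comes to 52.7 kcal/mol.

Do the bonds around these three atoms change together or one after the other? Along the path C1-C8 changes before C8-O4, and along the path C1-C8 changes before C1-O4. Bond by bond, C1-C8 is half changed at 24% of the stretch of the path in which the bonds change, C8-O4 is half changed at 55% of that stretch, and C1-O4 is half changed at 40% of that stretch.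

Now O4 and its two carbons, C1 and C8, are the atoms to look at once more: at 99% of the stretch of the path in which the bonds change the electronic energy at B3LYP-D3(BJ)/def2-SVP in the gas phase is 4.6 kcal/mol above the complex of the two partners, with C1-C8 at 1.53 Å (bond order 0.87), C8-O4 at 1.37 Å (0.97), C1-O4 at 2.32 Å (0.05).

At 99% of that stretch the path is not yet at its end: the energy there lies 12.8 kcal/mol above the minimum at the product end of the path. The reaction comes with a -8.2 kcal/mol reaction energy in electronic energy between the minima at the two ends of the path at B3LYP-D3(BJ)/def2-SVP in the gas phase.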